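How far is the barrier of this step corrected, and what margin do I keep on a further step of its class?

We begin with the ring of atoms in which the bonds change, and its carbon atoms carry their labels in this reaction: `[H]/N=[C:9](\[CH:5]=[CH2:2])[CH:7](ON)[CH3:3]>>N=[C:9]=[CH:5][CH3:2].NO[CH:7]=[CH2:3]`.

The steps classed with this one are steps that start from one molecule, taken from two public data sets and computed anew; they share one pattern of bonds with it: a carbon-hydrogen bond forms, a carbon-carbon bond breaks, a carbon-hydrogen bond breaks, two carbon-carbon single bonds become double bonds and a carbon-carbon double bond becomes a single bond.

In the steps of one class the same bonds change and the same ones share an atom; the members have at most 10 non-hydrogen atoms.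

The reactant, `[H]/N=[C:9](\[CH:5]=[CH2:2])[CH:7]([CH3:3])ON`, is one open chain. C9 carries the imine nitrogen, which bears its own hydrogen, and is joined on one side to C5, the inner carbon of a vinyl group whose end is the methylene carbon C2. On the other side C9 is joined to C7, which bears one hydrogen, an aminooxy group and the methyl carbon C3. H3 is one of the three hydrogens of that methyl group.

At the saddle point the reacting atoms H3, C2, C5, C9, C7 and C3 form a ring of six atoms. C3-H3 breaks and C2-H3 forms. C9-C7 breaks, and the one molecule becomes two. C7-C3 rises to a double bond, C5-C9 rises to a double bond, and C5-C2 drops to a single bond.

In `[CH3:2][CH:5]=[C:9]=N`, C9 bears double bonds to its nitrogen and to C5, and C2 is now a methyl carbon holding the former H3. In `[CH2:3]=[CH:7]ON`, the aminooxy group stands on C7, now doubly bonded to the methylene carbon C3.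

The two barriers are taken from the minimum at the reactant end of the path; one level serves throughout, B3LYP-D3(BJ)/def2-SVP, for geometries and harmonic frequencies too; free energies are for an ideal gas at 1 atm, 298.15 K; in this class one molecule passes through the saddle point.

To the electronic barrier are added the changes in zero-point energy and thermal enthalpy and the entropy term, which is minus the temperature times the change in entropy.

This step's barrier: 64.3 kcal/mol in electronic energy, 59.6 kcal/mol in free energy; the correction is -4.7 kcal/mol.

41 of this class's steps give a median correction of -3.9 kcal/mol; their middle four fifths span -5.4 kcal/mol to -2.7 kcal/mol; the step told here lies inside that range.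

With 3.9 kcal/mol taken off, the electronic barrier met the barrier in free energy within 1.5 kcal/mol in at least four of five counted steps; the same serves for a further step of the class.

Tried on this step: 64.3 kcal/mol with 3.9 kcal/mol taken off comes to 60.4 kcal/mol; the calculation gives 59.6 kcal/mol: 0.8 kcal/mol off, inside the margin.

How often such an estimate holds was counted on some computed cases of the class; for further cases it may hold less often.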